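`[F:5][C:1][F:7].c1ccc(O[C:4]#[C:3]c2ccccc2)cc1`

Three reacting carbons can be picked out of the drawing, and their substituents differ. C1 is the carbene carbon of `[F:5][C:1][F:7]`, and the only atoms bonded to it are the two fluorine atoms F5 and F7. C3 and C4 are the two ends of the triple bond in `c1ccc(O[C:4]#[C:3]c2ccccc2)cc1`: C3 bears a phenyl ring, while C4 bears the oxygen of a phenoxy group, which links it to a phenyl ring of its own. The right-hand side holds one molecule, `c1ccc(O[C:4]2=[C:3](c3ccccc3)[C@@:1]2([F:5])[F:7])cc1`. As drawn, from left to right, this step is an addition of a singlet carbene to an alkyne (a cyclopropene forms).

The two molecules of the left-hand side join into one, and two bonds form, C1-C4 and C1-C3, both from the carbene carbon. The new bonds end at unlike carbons: C1-C4 at the carbon that holds the oxygen, C1-C3 at the carbon that holds the phenyl ring. No bond is gone in the drawing; the link between C4 and C3 is triple on the left-hand side and double on the right-hand side. The product has a ring of three atoms, all of them carbon, with its double bond inside the ring. None of these ring atoms bears hydrogen. C1 has two bonds on the left-hand side and four on the right-hand side: two within the ring and two to fluorine.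

All energies are electronic energies in the gas phase; the geometries come from B3LYP-D3(BJ)/def2-SVP and stay the same at both levels; each reaction energy is taken between the separate, relaxed molecules of the two sides. For this step the calculation gives a reaction energy of -60.7 kcal/mol at B3LYP/def2-SVP and of -64.6 kcal/mol at B3LYP-D3(BJ)/def2-SVP: a shift of -3.9 kcal/mol. In this class, with 239 steps counted, the shift has a median of -4.7 kcal/mol, eight of ten from -7.8 kcal/mol to -3.3 kcal/mol; among those counted, this step lies inside that span. For a further step of this class, the estimate of the reaction energy at B3LYP-D3(BJ)/def2-SVP is the value at B3LYP/def2-SVP less 4.7 kcal/mol, usually to within 3.1 kcal/mol, that span's farthest reach from its median; what the margin covers is the shift's spread among the counted steps, not the error of either level. For this step the rule yields -60.7 kcal/mol less 4.7 kcal/mol, that is -65.4 kcal/mol; the calculation at B3LYP-D3(BJ)/def2-SVP has -64.6 kcal/mol, a gap of 0.8 kcal/mol, inside the margin.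

How often such an estimate holds was counted on some computed cases of the class; for further cases it may hold less often.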